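Start with what sits on the reacting atoms in this reaction: `[CH:6]#[N+:5][S-:2].C[C:9](C)=[CH:7]c1ccccc1F>>C[C:9]1(C)[CH:6]=[N:5][S:2][C@@H:7]1c1ccccc1F`. The step drawn here, read from left to right, is a 1,3-dipolar cycloaddition of a nitrile sulfide to an alkene. In the nitrile sulfide `[CH:6]#[N+:5][S-:2]`, C6 carries one hydrogen, N5 has the formal plus charge, and S2 at the far end has the formal minus charge. The two ends of the alkene `C[C:9](C)=[CH:7]c1ccccc1F` differ: C9 carries two methyl groups, and C7 carries one hydrogen and a phenyl ring with a fluorine on the ring carbon next to the point of attachment. Two bonds form, C6-C9 and S2-C7: the sulfur end of the nitrile sulfide joins the aryl-bearing carbon, and its hydrogen-bearing carbon joins the carbon with the two methyl groups. C9-C7 drops to a single bond. C6-N5 is drawn as a triple bond on the left and as a double bond on the right. The product is a five-membered ring with no formal charges, and C7 is drawn with a defined configuration. The barriers told here are electronic energies, all at B3LYP-D3(BJ)/def2-SVP; the geometries are those optimised in the gas phase, and a solvent model enters by single-point energies on them; every barrier is taken from the separated molecules. The barrier of this step is 6.1 kcal/mol in the gas phase, 8.2 kcal/mol in a conductor-like polarizable continuum model of acetonitrile: the change of medium shifts the barrier by +2.1 kcal/mol. In the class as counted, 570 steps, eight of ten shifts lie from +1.7 kcal/mol to +4.4 kcal/mol, around a median of +2.6 kcal/mol; this step belongs to those counted and lies within that span. Where a further step of this class comes in, the class's rule gives that step's barrier in the conductor-like model of acetonitrile as the one in the gas phase plus 2.6 kcal/mol; the margin on that is 1.8 kcal/mol, the span's greatest distance from the median; the margin is as wide as the shift scatters in the class and says nothing of a model's accuracy; the margin of this class is larger than half of its median shift (1.8 kcal/mol against 2.6 kcal/mol): in eight of ten counted steps the barrier shifts the same way, by +1.7 kcal/mol at one end and +4.4 kcal/mol at the other. For the step at hand, 6.1 kcal/mol plus 2.6 kcal/mol gives 8.7 kcal/mol; in the conductor-like model of acetonitrile the calculation finds 8.2 kcal/mol, and that leaves 0.5 kcal/mol, inside the margin; with nothing added the gap would be 2.1 kcal/mol.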